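The question: for the step `c1cccc([C@H]([CH:9]=[CH2:7])C2=C(OC3(CC2=O)CCCCCC3)O)c1.[N+:3]([O-:6])#[C:1]C1CCCCC1>>[C@H:9]1([O:6][N:3]=[C:1]([CH2:7]1)C1CCCCC1)[C@@H](c1ccccc1)C1C(CC2(CCCCCC2)OC=1O)=O`, what is the barrier, and how long are the two forming bonds at the transition state?

The substrate is built on a six-membered ring that holds one oxygen atom, a carbonyl group and a hydroxyl group on a carbon-carbon double bond. A seven-membered carbocycle is joined to this ring through a spiro carbon. One carbon of the ring double bond carries a stereogenic carbon, and that carbon bears a phenyl group and a vinyl group. In the vinyl group, C9 is the internal carbon and C7 is the terminal methylene carbon. In the cyclohexyl nitrile oxide, C1 carries the cyclohexyl group and is triple-bonded to N3. N3 bears a positive formal charge and O6 a negative one. In the product, C7 is bonded to C1 and C9 is bonded to O6, and these are the two new bonds. C7-C9 becomes single. C1-N3 is drawn as a triple bond in the reactant and as a double bond in the product. The product holds a new five-membered ring.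

The reaction is a cycloaddition of a nitrile oxide to a terminal alkene.

The forecaster was given the structures, the bonds that change, the method and the questions, but no number. It reasoned that the vinyl group would react much like that of a simple terminal alkene. The forecaster expected the large substrate to gain from attractive contact with the cyclohexyl group at the transition state in the gas phase. The forecaster thought that the enol hydroxyl and the phenyl ring might offer further attractive contacts. The forecaster judged that these contacts would outweigh the cost of reaching the substituted C9. It concluded that the barrier should lie under those of parent additions of this type. The forecaster reasoned that C7-C1 would be the shorter contact because terminal C7 would be accessible. It argued that C9-O6 would be the longer contact because C9 would be substituted and oxygen would form a longer partial bond.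

Now the calculation. Both geometries and energies come from a neural network potential named OrbMol v2. The potential mimics ωB97M-V with def2-TZVPD. Energies and geometries both include a correction from a small network taught on like steps at the potential's target DFT level. Numbers mean gas-phase electronic energy, counted from the isolated molecules.

For this step the computation shows a 10.4 kcal/mol barrier. The blind guess of 10.0 kcal/mol for the barrier turned out 0.4 kcal/mol too low. Beside that barrier stands a -51.0 kcal/mol reaction energy between the separate, relaxed molecules of the two sides. A single starting conformer stands behind the barrier.

Next comes the structure of the saddle point. GFN2-xTB gave both the charges and the Wiberg bond orders. The two forming bonds show a bond order of 0.27 for C7-C1 in the transition state and a bond order of 0.18 for C9-O6. The saddle point also shows a bond order of 1.69 for C7-C9, a bond order of 2.10 for C1-N3 and a bond order of 1.35 for N3-O6.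

The finished bonds give the scale for the distances, with C7-C1 of length 1.50 Å at the path's end and C9-O6 at 1.45 Å at the path's product end. The optimised saddle point has C7-C1 of length 2.14 Å. The guess of 2.22 Å for C7-C1 proved 0.08 Å too long. The carbon-oxygen contact in that structure comes with a C9-O6 length of 2.35 Å in the transition state. The guess of 2.42 Å for C9-O6 turned out 0.07 Å too long.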